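Notes to self on the ethene loss from `[H]/N=[C:9](/C)[CH2:4][CH2:1][N:2](C)N`. What sits where: C9 is the imine carbon, carrying a methyl group and the doubly bonded nitrogen with its hydrogen. C4 and C1 are the two methylene carbons of the chain. N2 is the hydrazine nitrogen, carrying a methyl group and an amino group. The labelled reaction is `[H]/N=[C:9](/C)[CH2:4][CH2:1][N:2](C)N>>[CH2:4]=[CH2:1].[H]/N=[C:9](/C)[N:2](C)N`.

Bookkeeping from the drawings: N2-C9 forms. C4-C9 breaks and C1-N2 breaks. C1-C4 rises to a double bond, which gives the ethene `[CH2:4]=[CH2:1]`. What remains is `[H]/N=[C:9](/C)[N:2](C)N`. The reacting atoms C9, C4, C1 and N2 form a ring of four atoms at the transition state.

What would one expect without numbers? The forecaster reasoned that a four-membered, orbitally unfavourable closed-shell arrangement should cost a great deal of energy. It reasoned that the lone pair on N2 could attack C9, and that the conjugated product should help the barrier only slightly. On geometry, the forecaster argued that the carbon-nitrogen bond should be the weaker and more polarisable of the two breaking bonds. The forecaster thought that the neighbouring amino group would steady the change at N2, and that N2 would have to swing off C1 to reach C9. It therefore expected C1-N2 to be strongly stretched and C4-C9 only moderately lengthened, so that C1-N2 would be the further along of the two.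

The RGD1 data set reports no path followed from this saddle point at a DFT level; it assigned the saddle point to this reaction with a trained classifier. The saddle point and the energies are the set's: electronic energies at B3LYP-D3/TZVP in the gas phase, each side as the set optimised it, each molecule on its own. Ours, at B3LYP-D3(BJ)/def2-SVP on the set's geometries, are the bond orders (Wiberg, IAO basis) and the IAO charges.

Now the geometry of the four-membered ring. The optimised saddle point has 1.61 Å for N2-C9 and 2.12 Å for C4-C9 and 1.80 Å for C1-N2 at the transition state. For the carbon-carbon bond, the forecast of 1.75 Å for C4-C9 is 0.37 Å shorter than the calculated value. The forecast of 2.30 Å for C1-N2 is 0.50 Å longer than the calculated value.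

How far has each bond come? In bond-order terms, N2-C9 has made 66% of its change in bond order, and C4-C9 has made 63% of its change in bond order. At the transition state, N2-C9 and C4-C9 are about equally far along. For the third bond, C1-N2 has made 44% of its change in bond order at the transition state. Side by side, the bond order of C1-N2 at the transition state, 0.56, is larger than that of C4-C9, 0.37. As to the two breaking bonds, the blind forecast that C1-N2 would be further along than C4-C9 at the transition state has the numbers leaning against it: they put C4-C9 ahead, though not by enough on every measure for a firm call. The ethene unit shows C1-C4 with a bond order of 1.29 at the transition state. Where the saddle point sits overall: this is a central transition state.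

Only now the energies. The calculation finds a 74.6 kcal/mol barrier above the reactant. On that height, the blind forecast of 85.0 kcal/mol for the barrier lies 10.4 kcal/mol over the calculated value. Comparing the two sides yields a reaction energy of 13.2 kcal/mol. For the way back there is a reverse barrier above the separate products that comes to 61.4 kcal/mol.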